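Let us start with what is drawn. The diene `CC(=O)/[CH:4]=[CH:8]/[CH:5]=[CH2:7]` is a chain of four carbons, C4, C8, C5 and C7. An acetyl group sits on C4, and C7 is a plain methylene end. The partner `C[N:2]=[O:3]` is a nitrogen-oxygen double bond, N2 and O3, with a methyl group on N2. In `CC(=O)[C@H:4]1[CH:8]=[CH:5][CH2:7][O:3][N:2]1C` a ring closes: C4-N2 forms and C7-O3 forms. C8-C5 rises to a double bond, while C4-C8 drops to a single bond, C5-C7 drops to a single bond and N2-O3 drops to a single bond. At the saddle point the reacting atoms form a ring of six atoms, in the exo shape, with the acetyl carbonyl group s-trans to the C4-C8 double bond.

What would one say from the structures alone? The forecaster reasoned that the nitrogen-oxygen pi bond is weak and polar, so that this partner should react readily. It thought that the acetyl group pulls electron density out of the diene, and that the match with the nitrogen end should suffer somewhat. The barrier was therefore expected to lie somewhat above that of a plain diene. For the reaction energy the forecaster argued that two new sigma bonds replace two pi bonds, and that the lost conjugation to the acetyl group should cost only a small amount.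

Now we need a convention: unless something else is named, an energy here is an electronic energy at ωB97M-V/def2-TZVP on geometries from B3LYP-D3(BJ)/def2-SVP in the gas phase, and a barrier is counted from the separated molecules. On the whiteboard we write a barrier in electronic energy above the separated molecules at ωB97M-V/def2-TZVP//B3LYP-D3(BJ)/def2-SVP in the gas phase that comes to 20.3 kcal/mol. About that height, the blind forecast of 13.0 kcal/mol for the barrier in electronic energy above the separated molecules at ωB97M-V/def2-TZVP//B3LYP-D3(BJ)/def2-SVP in the gas phase was 7.3 kcal/mol too low. The blind forecast of -30.0 kcal/mol for the reaction energy in electronic energy between the separate, relaxed molecules of the two sides at ωB97M-V/def2-TZVP//B3LYP-D3(BJ)/def2-SVP in the gas phase was 2.3 kcal/mol too high.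

Next we change the kind of energy. With zero-point energy we get a barrier in electronic energy with zero-point energy above the separated molecules at ωB97M-V/def2-TZVP//B3LYP-D3(BJ)/def2-SVP in the gas phase that comes to 22.9 kcal/mol. Then comes a barrier in enthalpy above the separated molecules at ωB97M-V/def2-TZVP//B3LYP-D3(BJ)/def2-SVP in the gas phase that comes to 21.5 kcal/mol. The free energy is a barrier in free energy (harmonic, 1 atm) above the separated molecules at ωB97M-V/def2-TZVP//B3LYP-D3(BJ)/def2-SVP in the gas phase that comes to 36.5 kcal/mol. With the low modes treated differently, we find a barrier in free energy (low modes after Grimme, 1 atm) above the separated molecules at ωB97M-V/def2-TZVP//B3LYP-D3(BJ)/def2-SVP in the gas phase that comes to 36.6 kcal/mol. The standard state of a free energy for dissolved species is a fixed concentration of every species, where the gas convention fixes a pressure. In that state the calculation has a barrier in free energy (harmonic, 1 M) above the separated molecules at ωB97M-V/def2-TZVP//B3LYP-D3(BJ)/def2-SVP in the gas phase that comes to 34.6 kcal/mol.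

Same geometries, other levels: the barrier in electronic energy above the separated molecules in the gas phase, always with the saddle point and the minima on both sides as optimised at B3LYP-D3(BJ)/def2-SVP, comes to 11.3 kcal/mol at B3LYP-D3(BJ)/def2-SVP, 11.0 kcal/mol at B3LYP-D3(BJ)/6-31G(d), 18.2 kcal/mol at M06-2X/6-311+G(d,p), 13.5 kcal/mol at PBE0-D3(BJ)/def2-TZVP and 20.3 kcal/mol at ωB97M-V/def2-TZVP. Against the geometry's own level, going from B3LYP-D3(BJ)/def2-SVP to M06-2X/6-311+G(d,p)//B3LYP-D3(BJ)/def2-SVP, in electronic energy in the gas phase, raises the barrier, counted from the separated molecules, by 6.9 kcal/mol. Likewise, going from B3LYP-D3(BJ)/def2-SVP to PBE0-D3(BJ)/def2-TZVP//B3LYP-D3(BJ)/def2-SVP, in electronic energy in the gas phase, raises the barrier, counted from the separated molecules, by 2.2 kcal/mol. The media come at the end: going from the gas phase to a conductor-like polarizable continuum model of acetonitrile at B3LYP-D3(BJ)/def2-SVP, in electronic energy, raises the barrier, counted from the separated molecules, by 1.3 kcal/mol. For the other acetonitrile model, going from the gas phase to the SMD (solvation model based on density) continuum model of acetonitrile at B3LYP-D3(BJ)/def2-SVP, in electronic energy, moves the barrier, counted from the separated molecules, by 0.5 kcal/mol, which counts as about the same.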